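On seeing `O=C1NCCO1` beside `O=CCNC=O`, the forecaster thought of a hydrogen shift inside a small ring of reacting atoms, coupled to the opening of the cyclic carbamate. The labelled reaction is `O=[C:3]1NC[CH2:1][O:5]1>>O=[CH:3]NC[CH:1]=[O:5]`. Read off the drawings, four atoms take part: C1, O5, C3 and H1. C1-H1 breaks and C3-H1 forms, so that the hydrogen stands on the ring carbon in the reactant and on the carbonyl carbon in the product. C3-O5 breaks, which opens the five-membered ring, and C1-O5 rises to a double bond, giving the aldehyde group of the open-chain product.

The forecaster reasoned that a four-centre shift of this kind is poorly aligned, and it expected the barrier to be intrinsically high. The forecaster held that nothing in the molecule would ease it. In the forecaster's view the nitrogen lone pair would mostly resist the loss of planarity at C3 as the hydrogen approaches. The forecaster argued that the hydrogen, attached to a carbon next to oxygen, would be moderately hydridic, and that its arrival at an electrophilic carbon should lend the shift some polar character. It reasoned that the hydrogen would still have a long distance to cover. On the geometry, the forecaster pictured the hydrogen roughly between the two carbons, with C1-H1 expected to be substantially stretched and C3-O5 expected to be already lengthened. The forecaster concluded that the transition state would be central.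

The geometry comes before the energies. In the ring, the calculation gives C1-H1 measuring 1.10 Å in the reactant as the data set optimised it and C3-O5 measuring 1.38 Å. The saddle point, in which the reacting atoms form a ring of four, shows lengths of 1.70 Å for C3-H1 and 1.29 Å for C1-H1 and 2.19 Å for C3-O5 at the transition state. The bond that receives the hydrogen is given as C3-H1 measuring 1.12 Å in the product as the data set optimised it.

Lengths alone leave open how far each bond has changed, and for that question the bond orders are of Wiberg's kind, in the IAO basis and the charges are IAO charges, at B3LYP-D3(BJ)/def2-SVP on the data set's geometries. On the bond that opens the ring, the calculation gives that C3-O5 has made 72% of its change in bond order at the transition state. For the two bonds to hydrogen, C1-H1 has made 36% of its change in bond order, and C3-H1 has made 24% of its change in bond order. Averaged, the three forming and breaking bonds have made 44% of their change in bond order on average. The calculation also gives a charge of 0.13 e on H1 in the reactant as the data set optimised it; beside it stands a charge of 0.01 e on H1 at the transition state.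

For the energies, energies are given in electronic energy at B97-D3/def2-mSVP in the gas phase, unless something else is named, and a barrier is counted from the reactant as the data set optimised it. The energies at B97-D3/def2-mSVP are those of the data set of Grambow, Pattanaik and Green; the set checked that the motion of the imaginary mode fits the bonds that change and reports no path followed down from the saddle point; bond orders, charges and any energy named at B3LYP-D3(BJ)/def2-SVP are ours, on the data set's geometries. The calculation gives a barrier of 81.7 kcal/mol in electronic energy at B97-D3/def2-mSVP in the gas phase (above the reactant as the data set optimised it). The two sides are separated by a reaction energy of 14.0 kcal/mol in electronic energy at B97-D3/def2-mSVP in the gas phase (between the two sides as the data set optimised them). For the back reaction the calculation gives a reverse barrier of 67.7 kcal/mol in electronic energy at B97-D3/def2-mSVP in the gas phase (above the product as the data set optimised it).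

The verdicts can now be taken item by item. On the height of the barrier, the blind forecast of 68.0 kcal/mol for the barrier in electronic energy at B97-D3/def2-mSVP in the gas phase (above the reactant as the data set optimised it) came out 13.7 kcal/mol too low. On the bond from C1 to the hydrogen, the blind forecast of 1.38 Å for C1-H1 at the transition state came out 0.09 Å too long, which counts as a hit. On the ring-opening bond, the forecast of 1.95 Å for C3-O5 came out 0.24 Å too short. On the position of the saddle point, the blind forecast that the transition state would be central holds: this is a central transition state. A second calculation, at the more reliable ωB97M-V/def2-TZVP//B3LYP-D3(BJ)/def2-SVP, gives this step a forward barrier of 91.4 kcal/mol.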